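`COC(OC)[C:4]([N-:6][N+:7]#[C:5]C)=[C:1](C)[CH3:8]`

The bonds to be made and broken are H8-C5, which forms, and H8-C8, which breaks, in `COC(OC)[C:4]([N-:6][N+:7]#[C:5]C)=[C:1](C)[CH3:8]>>COC(OC)/[C:4](=[N:6]/[N:7]=[CH:5]/C)[C:1](C)=[CH2:8]`. The step drawn here, read from left to right, is a [1,6] shift of hydrogen from a methyl group, cis to the dipole on the far carbon of the vinyl group, to the nitrile carbon of an N-vinyl nitrile imine, giving an azine. This shift is one of two rival steps of this nitrile imine, and this calculation does not show it to beat the other, ring closure to a 4H-pyrazole. The reactant is neutral overall, with a formal positive charge on N7 and a formal negative charge on N6. C5 carries a methyl group and is joined to N7 by a triple bond. N6 is bonded to C4, a vinyl carbon that also bears the dimethoxymethyl group, and C4 is joined to C1 by a double bond. C1 carries two methyl groups, and the carbon of one of them is C8, which holds H8. In the product, C4-N6 and C8-C1 are double bonds, C1-C4 is a single bond, and N7-C5 is a double bond in place of the triple bond. C5 now bears the former H8 beside its methyl group, C8 is a terminal methylene carbon, and neither N6 nor N7 carries a formal charge. The geometries come from B3LYP-D3(BJ)/def2-SVP; the barriers, electronic energies in the gas phase, count from the reactant at its lowest located minimum. At B3LYP/def2-SVP this step's barrier is 23.1 kcal/mol, at B3LYP-D3(BJ)/def2-SVP 22.4 kcal/mol: a move by -0.7 kcal/mol. In its class the 99 steps computed alike have a median move of -2.5 kcal/mol; between -3.3 kcal/mol and -0.9 kcal/mol fall eight of ten moves: this step lies over the upper end of that span. For a next step of this class computed alike, add the class's median to its barrier at B3LYP/def2-SVP and allow 1.6 kcal/mol either way for the barrier at B3LYP-D3(BJ)/def2-SVP: it held in eight of ten or more of these steps. Left as it stands, this step's 23.1 kcal/mol at B3LYP/def2-SVP lies 0.7 kcal/mol from its barrier at B3LYP-D3(BJ)/def2-SVP; the sum with the median, 20.6 kcal/mol, is 1.8 kcal/mol off, outside the allowance; on this step the median added makes the miss larger, not smaller. The 99 steps counted do not include this step.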